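The molecule `C[C:9]([CH:5]=[CH2:8])=[CH2:6]` carries a methyl group on C9, an inner carbon of its four-carbon chain. C9 is bonded directly to the terminal methylene carbon C6. The other terminal methylene carbon, C8, is bonded to C5, which bears a hydrogen and no methyl group. In `N#Cc1cccc([CH:4]=[O:7])c1` the aldehyde carbon C4 is double-bonded to O7 and attached to an aryl ring. That ring also bears a cyano group, and one ring carbon stands between the cyano-bearing carbon and the carbon that holds C4. The reacting ends are therefore C6 and C8 on one molecule and C4 and O7 on the other.

These four atoms can pair in two ways. The para pairing, drawn as `C[C:9]([CH:5]=[CH2:8])=[CH2:6].N#Cc1cccc([CH:4]=[O:7])c1>>C[C:9]1=[CH:5][CH2:8][C@H:4](c2cccc(C#N)c2)[O:7][CH2:6]1`, forms C8-C4 and C6-O7. The meta pairing, drawn as `C[C:9]([CH:5]=[CH2:8])=[CH2:6].N#Cc1cccc([CH:4]=[O:7])c1>>C[C:9]1=[CH:5][CH2:8][O:7][C@@H:4](c2cccc(C#N)c2)[CH2:6]1`, forms C6-C4 and C8-O7. Each pairing is computed in an endo and an exo form, which makes four paths. In each of them C5-C9 rises to a double bond, while C8-C5, C9-C6 and C4-O7 drop to single bonds. The product in every case is a six-membered ring containing O7.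

From the structures one would expect the methyl group on C9 to raise the electron density most at the adjacent end, C6. The forecaster reasoned that C4 would be electrophilic and that the cyano group would make it more so. It reasoned that O7 would be the nucleophilic atom. The forecaster judged that C6 bonding to C4 and O7 bonding to C8 would be the best charge match, and that both para paths would sit above both meta paths. The forecaster expected that the aryl ring of an endo path would gain attractive contact with the diene. The forecaster judged that endo would lie below exo within each pairing, and that the gap between the pairings would exceed the gap between endo and exo.

What follows is electronic energy at ωB97M-V/def2-TZVP on geometries from B3LYP-D3(BJ)/def2-SVP in the gas phase, with each barrier counted from the separated molecules, wherever nothing else is named. The blind forecast that the barriers would rise in the order the endo meta path, the exo meta path, the endo para path and the exo para path holds as far as the calculation tells them apart: in rising order of the barrier in electronic energy above the separated molecules at ωB97M-V/def2-TZVP//B3LYP-D3(BJ)/def2-SVP in the gas phase: the endo meta path, 22.0 kcal/mol; the endo para path, 25.2 kcal/mol, and the exo meta path, 25.2 kcal/mol, about the same; the exo para path, 27.2 kcal/mol.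

The geometries of the saddle points come next, and each has a ring of six reacting atoms. By bond order is meant the Wiberg bond order in the IAO basis, at B3LYP-D3(BJ)/def2-SVP. The transition state is central in all four paths. On the para side, the endo saddle point shows 2.09 Å for C8-C4 and 1.99 Å for C6-O7 at the transition state of the endo para path, with a synchronicity of 0.96 at the transition state of the endo para path. Its exo counterpart shows 2.13 Å for C8-C4 and 1.97 Å for C6-O7 at the transition state of the exo para path, with a synchronicity of 0.97 at the transition state of the exo para path. For that structure, C8-C4 and C6-O7 are about equally far along at the transition state of the exo para path. In terms of bond order, on average the two forming bonds stand at 42% of their change in bond order at the transition state of the endo para path, and on average the two forming bonds stand at 42% of their change in bond order at the transition state of the exo para path.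

On the meta side, the endo saddle point shows 2.08 Å for C6-C4 and 2.00 Å for C8-O7 at the transition state of the endo meta path, with a synchronicity of 0.92 at the transition state of the endo meta path. The exo saddle point there shows 2.10 Å for C6-C4 and 2.00 Å for C8-O7 at the transition state of the exo meta path, with a synchronicity of 0.92 at the transition state of the exo meta path. The bond orders of this pair give the following: on average the two forming bonds stand at 42% of their change in bond order at the transition state of the endo meta path, and on average the two forming bonds stand at 42% of their change in bond order at the transition state of the exo meta path.

The two endo paths differ in which end of the chain meets C4. Between them, the barrier in electronic energy above the separated molecules at ωB97M-V/def2-TZVP//B3LYP-D3(BJ)/def2-SVP in the gas phase of the endo meta path lies 3.2 kcal/mol below that of the endo para path, and the endo meta path is favoured over the endo para path, of the paths computed. Between the two meta paths, the barrier in electronic energy above the separated molecules at ωB97M-V/def2-TZVP//B3LYP-D3(BJ)/def2-SVP in the gas phase of the endo meta path lies 3.2 kcal/mol below that of the exo meta path. Over all four barriers the calculation finds a range of 5.2 kcal/mol between the lowest and the highest value of the barrier in electronic energy above the separated molecules at ωB97M-V/def2-TZVP//B3LYP-D3(BJ)/def2-SVP in the gas phase in the series.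

Turning from the saddle points to the products, in rising order of the reaction energy in electronic energy between the separate, relaxed molecules of the two sides at ωB97M-V/def2-TZVP//B3LYP-D3(BJ)/def2-SVP in the gas phase: the endo meta path, -26.4 kcal/mol, and the exo meta path, -26.4 kcal/mol, and the endo para path, -26.3 kcal/mol, and the exo para path, -26.3 kcal/mol, about the same.

Each barrier also has a second reading. On the endo side it comes to a barrier on the endo meta path of 16.7 kcal/mol in electronic energy above the separated molecules at B3LYP-D3(BJ)/def2-SVP in the gas phase and a barrier on the endo para path of 19.3 kcal/mol in electronic energy above the separated molecules at B3LYP-D3(BJ)/def2-SVP in the gas phase. On the exo side it comes to a barrier on the exo meta path of 19.9 kcal/mol in electronic energy above the separated molecules at B3LYP-D3(BJ)/def2-SVP in the gas phase and a barrier on the exo para path of 21.2 kcal/mol in electronic energy above the separated molecules at B3LYP-D3(BJ)/def2-SVP in the gas phase.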